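`C/[CH:7]=[CH:5]/[CH:8]=[CH2:3].O=[N+]([O-])[CH:9]=[CH2:1]`

Let us draw both reactions on the board and read them before we touch any energy. The diene is the same each time, `[CH2:3]=[CH:8]/[CH:5]=[CH:7]/C`: a methyl group sits on C7, and C3 is a methylene end. The partner is an alkene with a methylene end at C1 and one group on C9: the nitro member brings `[CH2:1]=[CH:9][N+](=O)[O-]`, and the dimethylcarbamoyl member brings `[CH2:1]=[CH:9]C(=O)N(C)C`. C3-C1 and C7-C9 form, C8-C5 rises to a double bond, and C3-C8, C5-C7 and C1-C9 drop to single bonds. The reacting atoms make a ring of six atoms, endo in both members. The one change stands on C9, an atom that gains a bond.

What would one expect from these structures alone? The forecaster reasoned that the whole difference should lie in how strongly the group on C9 pulls electron density out of the C9-C1 double bond. It reasoned that a stronger pull would lower the empty orbital of the alkene toward the filled orbital of the diene. The forecaster thought the nitrogen lone pair of the dimethylcarbamoyl group would feed the carbonyl and would leave the double bond only modestly polarized. The nitro group was thought to be among the strongest pulling groups one can put on an alkene. The forecaster concluded that the nitro member would have the lower barrier, and that the gap would be clear.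

Unless something else is named, an energy here is an electronic energy at ωB97M-V/def2-TZVP on geometries from B3LYP-D3(BJ)/def2-SVP in the gas phase, and a barrier is counted from the separated molecules. The blind forecast that the nitro member would have the lower barrier holds: the barrier in electronic energy above the separated molecules at ωB97M-V/def2-TZVP//B3LYP-D3(BJ)/def2-SVP in the gas phase for the dimethylcarbamoyl member, 16.9 kcal/mol, is higher than that for the nitro member, 14.0 kcal/mol. On the size of the gap, the blind forecast of 8.0 kcal/mol for the gap by which the nitro member would lie below the other, both barriers taken in electronic energy above the separated molecules at ωB97M-V/def2-TZVP//B3LYP-D3(BJ)/def2-SVP in the gas phase, came out 5.1 kcal/mol too large. In the calculation, the barrier in electronic energy above the separated molecules at ωB97M-V/def2-TZVP//B3LYP-D3(BJ)/def2-SVP in the gas phase of the nitro member lies 2.9 kcal/mol below that of the dimethylcarbamoyl member.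

Now the two saddle points, one bond at a time. The group stands on C9. The bond to ask about now is C7-C9. In the optimised structures, C7-C9 at the transition state of the dimethylcarbamoyl member, 2.47 Å, is shorter than that bond at the transition state of the nitro member, 2.60 Å. We need one convention on the board: bond orders are Wiberg bond orders in the IAO basis, at B3LYP-D3(BJ)/def2-SVP. For the same bond, the share of its change in bond order that C7-C9 has made at the transition state of the dimethylcarbamoyl member, 27%, is larger than that at the transition state of the nitro member, 20%.

The other forming bond is C3-C1, which joins the two methylene ends. At the saddle points, C3-C1 at the transition state of the dimethylcarbamoyl member, 2.08 Å, is longer than that bond at the transition state of the nitro member, 2.04 Å. In bond order, the share of its change in bond order that C3-C1 has made at the transition state of the dimethylcarbamoyl member, 46%, and that at the transition state of the nitro member, 46%, are about the same.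

Within each member, we now compare the two forming bonds. At the transition state of the nitro member, C7-C9 is less advanced than C3-C1, and at the transition state of the dimethylcarbamoyl member, C7-C9 is less advanced than C3-C1. As for the place of the saddle point on the path, the transition state is early in both members.

Where does the step end? The reaction energy in electronic energy between the separate, relaxed molecules of the two sides at ωB97M-V/def2-TZVP//B3LYP-D3(BJ)/def2-SVP in the gas phase for the dimethylcarbamoyl member, -45.4 kcal/mol, is higher than that for the nitro member, -49.5 kcal/mol. One further pair of barriers goes on the board: the barrier in electronic energy above the separated molecules at B3LYP-D3(BJ)/def2-SVP in the gas phase for the dimethylcarbamoyl member, 9.7 kcal/mol, is higher than that for the nitro member, 5.7 kcal/mol.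

And the C7-C9 distance at the transition state, how does it go with the barrier?

In this pair the lower barrier in electronic energy above the separated molecules at ωB97M-V/def2-TZVP//B3LYP-D3(BJ)/def2-SVP in the gas phase goes with the longer C7-C9 distance at the transition state.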